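In `C=[C:4]=[O:9].CC(C)[C:2](C)=[C:1]=O>>C=[C:4]1[O:9][C:1](=O)[C@@:2]1(C)C(C)C` two bonds have to be made, C2-C4 and C1-O9, and two double bonds, C2-C1 and C4-O9, drop to a single bond. The step drawn here, read from left to right, is a [2+2] cycloaddition of two ketenes to a 4-alkylidene beta-lactone (the diketene type). All three species are neutral and carry no formal charge. The parent ketene `C=[C:4]=[O:9]` has a methylene group doubly bonded to C4, and C4 is doubly bonded in turn to O9; the methylene carbon carries two hydrogens, and the molecule has no other substituent. The disubstituted ketene `CC(C)[C:2](C)=[C:1]=O` has C1 as its central carbon, doubly bonded to an unlabelled oxygen and to C2. C2 bears a methyl group and an isopropyl group and carries no hydrogen. Its three neighbours in this molecule are C1, the methyl carbon and the branching carbon of the isopropyl group, which itself holds two methyl groups. Each ketene gives up one of its two adjoining double bonds. In the parent ketene this is the carbon-oxygen double bond C4-O9, and the methylene group stays doubly bonded to C4. In the disubstituted ketene it is the carbon-carbon double bond C2-C1, and the oxygen on C1 stays doubly bonded to C1. The new bond C2-C4 joins the substituted end of the disubstituted ketene to the central carbon of the parent ketene. The new bond C1-O9 joins the central carbon of the disubstituted ketene to the oxygen of the parent ketene. These two connections close a ring that runs from C2 to C4, from C4 to O9, from O9 to C1 and from C1 back to C2. The product `C=[C:4]1[O:9][C:1](=O)[C@@:2]1(C)C(C)C` holds a four-membered ring of three carbons and one oxygen. In it C1 is the lactone carbonyl carbon, O9 is the ring oxygen between C1 and C4, and C4 carries the exocyclic methylene group. C2 is the quaternary ring carbon, bonded to C1, C4, the methyl group and the isopropyl group, and it is the stereocentre of the product, drawn as a single configuration. The step thus places both alkyl groups on one ring carbon, flanked by the carbonyl carbon C1 and the methylene-bearing C4. At B3LYP-D3(BJ)/def2-SVP in the gas phase: electronic energies, counted from the complex of the two partners; a bond's progress is the share made of its change in Wiberg bond order between the path's two ends. This step's barrier is 22.4 kcal/mol and its reaction energy -26.4 kcal/mol. The saddle point in numbers: C2-C4 1.75 Å (bond order 0.61) and C1-O9 2.36 Å (bond order 0.13). 38%: so far, on the mean, the two forming bonds have come at the saddle point; over 251 steps of the class, computed alike, the median is 33%, and the middle eight tenths run from 26% to 44%: this step lies inside that span. Halved at the median of their reaction energies, -30.8 kcal/mol, these steps show a median of 28% at the saddle points of the more downhill half and of 39% in the other half: in this class the bonds have come less far at the saddle points of the more downhill steps; this step is of the less downhill half. Three classes computed alike, in the order of their median reaction energies, each with that median and with the median of how far the bonds have come at its saddle points: 274 steps of the kind a retro-Diels-Alder loss of dinitrogen from a 3,6-dihydropyridazine to a diene: -31.5 kcal/mol, 38%; this step's own class, 251 steps: -30.8 kcal/mol, 33%; 508 steps of the kind a [1,5]-sigmatropic hydrogen shift: -3.4 kcal/mol, 49%. Over the steps of this step's class the bond in C2-C4's place is the further along at the saddle point in 97 of every 100, the one in C1-O9's place in 0; in 3 the two are level or no call can be made; in this step C2-C4 is the further along. A next step of this step's class has 11 points to allow for around the class's median: eight of ten or more of its steps keep within that; less far the more downhill that next step is.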